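I begin with what the forecaster could see. It had the structures, the bonds that change, the level and the medium. It had no number from the calculation. I will read the structures the same way, so here is the step: `C[Si](C)(C)O[C:9]1=[CH:8][C:4](=O)[C@H:7]1C#N>>C[Si](C)(C)O/[C:9]([CH:8]=[C:4]=O)=[CH:7]\C#N`.

As drawn, from left to right, this step is an electrocyclic ring opening of a cyclobutenone to a vinylketene.

I read the left side. The reactant holds a four-membered ring of carbon atoms. C4 carries the carbonyl oxygen. C7 carries a hydrogen and the cyano group. C8 carries a hydrogen. C9 carries the oxygen of the silyloxy group, and that oxygen bears a silicon with three methyl groups. C8 and C9 share the ring double bond.

Now the right side. C4-C7 breaks. C4-C8 rises to a double bond. C9-C7 rises to a double bond. C8-C9 drops to a single bond. C4 ends as the central carbon of a ketene. No bond forms between two atoms that were apart. I have the changes, and I commit to them.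

What would somebody predict from this alone? The forecaster reasoned that the silyloxy group on C9 would push electron density into the breaking framework. It thought the cyano group on C7 should help as the bond loosens. It expected the conjugated ketene to lower the product side, and it reasoned that this would pull the transition state down relative to a bare cyclobutenone. The forecaster concluded that the barrier should lie somewhat below that of the bare ring. The forecaster pictured C4-C7 at the transition state as stretched well beyond a single bond yet short of separation. It expected a relaxed conjugated product and a step close to thermoneutral or gently downhill. The forecaster reasoned that such a step would place the transition state neither early nor late. It judged the transition state central.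

Now I turn to the calculation. I take the breaking bond, and the optimised structures have C4-C7 at 1.61 Å at the reactant end of the path and C4-C7 at 2.16 Å at the transition state. The forecast of 2.10 Å for C4-C7 was 0.06 Å too short, which counts as a hit.

Is this a proper saddle point? It has a single imaginary frequency of 408i cm-1.

How far have the bonds come? I need the convention for that: bond orders are Wiberg bond orders in the IAO basis and charges are IAO charges, at B3LYP-D3(BJ)/def2-SVP. The breaking bond shows a C4-C7 bond order of 0.36 at the transition state. C4-C7 stands at 60% of its change in bond order. Next come a C4-C8 bond order of 1.35 and a C9-C7 bond order of 1.15. That leaves a C8-C9 bond order of 1.33. Along the path the bonds change in one stage. Now the position of the saddle point along the path: the blind forecast that the transition state would be central holds: the saddle point is central.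

I note the charges on the two atoms of the breaking bond. At the start I set down 0.38 e on C4 at the reactant end of the path and -0.24 e on C7. Then come 0.43 e on C4 at the transition state and -0.37 e on C7.

Energies are the remaining question, and I fix the convention for them: barriers are counted from the minimum at the reactant end of the path; unless something else is named they are given in free energy (harmonic, 1 atm), in the gas phase, at PBE0-D3(BJ)/def2-SVP//B3LYP-D3(BJ)/def2-SVP. The two ends of the step lie apart by a reaction energy in free energy (harmonic, 1 atm) between the minima at the two ends of the path at PBE0-D3(BJ)/def2-SVP//B3LYP-D3(BJ)/def2-SVP in the gas phase that comes to -1.4 kcal/mol. The climb comes out as a barrier in free energy (harmonic, 1 atm) above the minimum at the reactant end of the path at PBE0-D3(BJ)/def2-SVP//B3LYP-D3(BJ)/def2-SVP in the gas phase that comes to 16.3 kcal/mol. The blind forecast of 24.0 kcal/mol for the barrier in free energy (harmonic, 1 atm) above the minimum at the reactant end of the path at PBE0-D3(BJ)/def2-SVP//B3LYP-D3(BJ)/def2-SVP in the gas phase was 7.7 kcal/mol too high.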